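In the ketene `C[C:7](C)=[C:5]=O`, two methyl groups sit on C7, and the oxygen sits on its neighbour C5. In the alkyne `Cl[C:2]#[CH:6]`, C2 carries a chlorine atom and C6 a hydrogen atom. The product side holds one molecule, `C[C:7]1(C)[C:5](=O)[CH:6]=[C:2]1Cl`. As drawn, from left to right, this step is a [2+2] cycloaddition of a ketene with an alkyne to a cyclobutenone. The ketene brings C7 doubly bonded to C5, and C5 doubly bonded to oxygen. The alkyne brings C2 and C6 joined by a triple bond. The product is built on a four-membered carbon ring. Two bonds are new on the product side: C7-C2 forms between the carbon bearing the methyl groups and the carbon bearing chlorine, and C5-C6 forms between the carbonyl carbon and the carbon bearing hydrogen. No bond is gone entirely. C7-C5 drops to a single bond. C6-C2, a triple bond in the alkyne, is a double bond in the product. The chlorine atom and the two methyl groups stand on adjacent ring atoms, and the hydrogen atom stands next to the carbonyl carbon.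

Electronic energies in the gas phase are used throughout; the geometries come from B3LYP-D3(BJ)/def2-SVP and stay the same at both levels; by reaction energy is meant the difference between the separate, relaxed molecules of the two sides. The reaction energy of this step is -49.1 kcal/mol at M06-2X/def2-TZVP, -53.2 kcal/mol at ωB97M-V/def2-TZVP, a shift of -4.1 kcal/mol. For this class (76 counted steps), the shift has a median of -3.7 kcal/mol, eight of ten from -4.7 kcal/mol to -2.7 kcal/mol; this step is among those counted and lies inside that span. Given a further step of the class, the reaction energy at ωB97M-V/def2-TZVP is estimated as the one at M06-2X/def2-TZVP less 3.7 kcal/mol, usually to within 1.0 kcal/mol, as far as that span reaches from the median; the margin tells how well the one level can stand in for the other in this class, not how accurate either is. Applied to this step, the rule turns -49.1 kcal/mol into -52.8 kcal/mol (less 3.7 kcal/mol); at ωB97M-V/def2-TZVP the calculation gives -53.2 kcal/mol; 0.4 kcal/mol apart, inside the margin.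

How often such an estimate holds was counted on some computed cases of the class; for further cases it may hold less often.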